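At the reactant end of the path, before any bond has started to change, the system is a single molecule of three heavy atoms, and the step is drawn as `[BH3-:8][O+:3]=[CH2:4]>>[BH2:8][O:3][CH3:4]`. The step drawn here, read from left to right, is a hydride shift from boron to carbon in the Lewis adduct of a borane and a carbonyl compound.

The reactant, `[BH3-:8][O+:3]=[CH2:4]`, is an open chain in which O3 stands between B8 and C4. B8 carries three hydrogens, H8 among them, and a formal negative charge. O3 carries a formal positive charge; it is joined to C4 by a double bond and to B8 by a single bond. C4 is a methylene end with two hydrogens. Beyond these hydrogens, nothing is attached to B8 or to C4: the reacting atoms bear no alkyl group, no aryl group, no halogen and no further oxygen or nitrogen. This case is thus the unsubstituted skeleton of the step, and any account of it concerns these three heavy atoms and their hydrogens alone.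

The product, `[BH2:8][O:3][CH3:4]`, is again an open chain with O3 between B8 and C4, now with no formal charges. B8 carries two hydrogens and C4 carries three, the methylene end having become a methyl group. No ring is drawn in either structure.

Reading across the arrow, one bond forms and one breaks. H8-C4 forms, which joins the migrating hydrogen to carbon. B8-H8 breaks, which takes that same hydrogen from boron. C4-O3 drops to a single bond. The bond between boron and oxygen is drawn single on both sides of the arrow, so the drawing alone records no change there. B8 and C4 are bonded to each other on neither side; each is bonded to O3 in both structures, so H8 passes between two atoms that share the oxygen as a neighbour. The two formal charges of the reactant are absent from the product. The other two hydrogens on B8 and the two on C4 keep their places on both sides of the arrow.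

A bond's progress is the share made of its change in Wiberg bond order from end to end of the path; the energies, electronic, in the gas phase, at B3LYP-D3(BJ)/def2-SVP, count from the minimum at the reactant end of the path. This step's barrier is 16.0 kcal/mol and its reaction energy -45.4 kcal/mol. The saddle point in numbers: H8-C4 2.14 Å (bond order 0.05) and B8-H8 1.24 Å (bond order 0.89). 7%: so far, on the mean, the two forming and breaking bonds have come at the saddle point; over 85 steps of the class, computed alike, the median is 10%, and the middle eight tenths run from 4% to 14%: this step lies inside that span. Of these steps the half with a reaction energy of -37.5 kcal/mol or under has its saddle points at a median of 12%, the other half at 10%: 2 points apart, the more downhill half the further along, but step by step the tie is weak (a correlation of -0.16 between reaction energy and progress; short of -0.50): in this class the two halves do not part clearly; this step is of the more downhill half. Its class beside two others computed alike, in the order of their median reaction energies; each gives that median and the median of how far the bonds have come at the saddle points: this step's own class, 85 steps: -37.5 kcal/mol, 10%; 32 steps of the kind a cycloreversion of a primary ozonide to a carbonyl oxide and a carbonyl compound: -10.1 kcal/mol, 54%; 294 steps of the kind a loss of carbon monoxide from a furan-2,3-dione to an alpha-oxoketene: +19.0 kcal/mol, 68%. In this step's class the bonds have come within 6 points of the class's median in eight of ten or more of the steps: so much to allow for on a next step of the class.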